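I start with what is drawn. `C/[C:1]([CH3:2])=[C:10](\C)[N-:9][N+:5]#[C:4]c1ccc([N+](=O)[O-])cc1>>C[C:1](=[CH2:2])/[C:10](C)=[N:9]\[N:5]=[CH:4]\c1ccc([N+](=O)[O-])cc1`

C4 carries a para-nitrophenyl ring and ends the triple bond to N5. N5 bears the formal plus charge. N9 bears the formal minus charge. N9 is bonded to C10. C10 carries a methyl group and a double bond to C1. C1 carries a methyl group of its own and C2. C2 is a methyl carbon too, and H2 is one of its three hydrogens. C4 has no hydrogen on the left. On the right it has H2. C2 on the right is a methylene end. The ring and the nitro group are drawn alike on both sides. I count the atoms of the chain between the two carbons: C2, C1, C10, N9, N5, C4. That makes six.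

The step drawn here, read from left to right, is a [1,6] shift of hydrogen from a methyl group, cis to the dipole on the far carbon of the vinyl group, to the nitrile carbon of an N-vinyl nitrile imine, giving an azine. This shift is one of two rival steps of this nitrile imine, and this calculation does not show it to beat the other, ring closure to a 4H-pyrazole.

Now the bonds as drawn. H2-C2 breaks. H2-C4 forms. C2-C1 rises to a double bond. C1-C10 drops to a single bond. C10-N9 rises to a double bond. N5-C4 is triple on the left and double on the right. The formal charges on N5 and N9 are gone on the right. H2 is the one atom that changes its partner. I now have my atoms, and what stays open is the energy along the way.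

I need a scale. What follows is electronic energy at B3LYP-D3(BJ)/def2-SVP in the gas phase, with each barrier counted from the minimum at the reactant end of the path, wherever nothing else is named. By bond order is meant the Wiberg bond order in the IAO basis.

I take the path from the reactant end. The path runs in one stage.

I watch H2 between C2 and C4. 25% of the way along the stretch of the path in which the bonds change, the electronic energy at B3LYP-D3(BJ)/def2-SVP in the gas phase lies 15.0 kcal/mol above the minimum at the reactant end of the path; H2-C4 measures 1.77 Å (bond order 0.11), H2-C2 measures 1.13 Å (0.83).

Where does the transition state lie? 49% of the stretch of the path in which the bonds change lies before the transition state.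

How far have the bonds to H2 come at that point? At the transition state the two forming and breaking bonds stand, on average, at 44% of their change in bond order; under 40% counts as early and over 60% as late, so it is central; the per cent of the stretch measures something else, the place on the way.

How high is that saddle point? The climb comes out as a 20.2 kcal/mol barrier above the minimum at the reactant end of the path, in electronic energy at B3LYP-D3(BJ)/def2-SVP in the gas phase. Beside it stands a 20.9 kcal/mol barrier above the minimum at the reactant end of the path, in electronic energy at ωB97M-V/def2-TZVP//B3LYP-D3(BJ)/def2-SVP in the gas phase.

I turn to H2, C4 and C2 once more. 94% of the way along the stretch of the path in which the bonds change, the electronic energy at B3LYP-D3(BJ)/def2-SVP in the gas phase lies 3.6 kcal/mol above the minimum at the reactant end of the path; H2-C4 measures 1.10 Å (bond order 0.87), H2-C2 measures 1.98 Å (0.05). The path goes on beyond the point at 94% of that stretch: the energy there is still 28.2 kcal/mol above the minimum at the product end of the path. The calculation gives a -24.6 kcal/mol reaction energy between the minima at the two ends of the path, in electronic energy at B3LYP-D3(BJ)/def2-SVP in the gas phase. With the geometries unchanged, a better level, ωB97M-V/def2-TZVP, gives this step a reaction energy of -32.8 kcal/mol.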